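`C[C:8](C)=[NH+:5][O-:3].C[C:1]#[CH:7]`

Five atoms make up the ring in which the bonds change at the saddle point: O3, N5 and C8 from one molecule, C7 and C1 from the other. The three-atom partner is `C[C:8](C)=[NH+:5][O-:3]`, drawn with a negative oxygen O3, a positive nitrogen N5 and a double bond from N5 to C8, the carbon that carries two methyl groups. The two-atom partner is `C[C:1]#[CH:7]`, an alkyne with a methyl group on C1 and a hydrogen on C7. The whole change reads `C[C:8](C)=[NH+:5][O-:3].C[C:1]#[CH:7]>>C[C:1]1=[CH:7][C:8](C)(C)[NH:5][O:3]1`.

Reading the drawings forward, two bonds form. C8-C7 is a new bond between the dimethyl carbon and the hydrogen-bearing alkyne carbon. C1-O3 is a new bond between the methyl-bearing alkyne carbon and the oxygen. In the same step C8-N5 drops to a single bond, and the triple bond of the alkyne is drawn as a double bond in `C[C:1]1=[CH:7][C:8](C)(C)[NH:5][O:3]1`. The formal charges on N5 and O3 are gone in that drawing.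

The saddle point and the minima on both sides of it were optimised at B3LYP-D3(BJ)/def2-SVP; the other levels are energies taken on those same structures. For a chemist planning with such a number, the questions are plain. How high is the barrier at the level of the geometry? What does each of the other levels do to it, and what belongs to the dispersion term alone?

To fix the convention, energies are given in electronic energy at B3LYP-D3(BJ)/def2-SVP in the gas phase, unless something else is named, and a barrier is counted from the separated molecules. Starting with the dispersion term, at B3LYP-D3(BJ)/def2-SVP, in electronic energy, the D3(BJ) dispersion term lowers the barrier, counted from the separated molecules, by 6.4 kcal/mol. Next comes a different level: going from B3LYP-D3(BJ)/def2-SVP to M06-2X/def2-TZVP//B3LYP-D3(BJ)/def2-SVP, in electronic energy in the gas phase, raises the barrier, counted from the separated molecules, by 5.3 kcal/mol. For the remaining one, going from B3LYP-D3(BJ)/def2-SVP to ωB97M-V/def2-TZVP//B3LYP-D3(BJ)/def2-SVP, in electronic energy in the gas phase, raises the barrier, counted from the separated molecules, by 3.8 kcal/mol.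

Now the barriers themselves, in the same order. The geometry's own level gives a barrier in electronic energy above the separated molecules at B3LYP-D3(BJ)/def2-SVP in the gas phase that comes to 10.0 kcal/mol. With the dispersion term left out, the calculation has a barrier in electronic energy above the separated molecules at B3LYP/def2-SVP//B3LYP-D3(BJ)/def2-SVP in the gas phase that comes to 16.4 kcal/mol. The next single point yields a barrier in electronic energy above the separated molecules at M06-2X/def2-TZVP//B3LYP-D3(BJ)/def2-SVP in the gas phase that comes to 15.3 kcal/mol. The final single point returns a barrier in electronic energy above the separated molecules at ωB97M-V/def2-TZVP//B3LYP-D3(BJ)/def2-SVP in the gas phase that comes to 13.8 kcal/mol.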